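In the step `C[C:3](=[CH2:8])[C:9](F)=[CH2:6].c1cc(C[CH:4]=[O:1])ccn1>>C[C:3]1=[C:9](F)[CH2:6][C@H:4](Cc2ccncc2)[O:1][CH2:8]1`, fluorine sits on C9, next to the methylene end C6, and a methyl group sits on C3, next to the methylene end C8. The aldehyde carbon C4 carries a methylene link to a pyridine ring, and its oxygen is O1.

What must change? Two bonds form, C6-C4 and C8-O1. C3-C9 rises to a double bond, while C6-C9, C3-C8 and C4-O1 each drop to a single bond.

The step drawn here, read from left to right, is a hetero-Diels-Alder reaction of a diene with a heterodienophile.

What would one foresee from the drawing alone? The forecaster reasoned that the pyridylmethyl arm would neither activate the aldehyde strongly nor conjugate with it. It reasoned that the aldehyde would stay a poor partner for an ordinary diene. The barrier should stand noticeably above that of an all-carbon case, with no acid there to help. The forecaster reasoned that one carbon-carbon pi bond and one carbon-oxygen pi bond would be traded for two sigma bonds. It reasoned that the strong carbonyl pi bond would keep the energy released moderate.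

How high is the saddle point? It is endo, and its reacting atoms form a ring of six atoms.

The setting, unless another is named: electronic energy, ωB97M-V/def2-TZVP//B3LYP-D3(BJ)/def2-SVP, the gas phase, with a barrier measured from the separated molecules.

The calculation arrives at a barrier that comes to 22.0 kcal/mol above the separated molecules, in electronic energy at ωB97M-V/def2-TZVP//B3LYP-D3(BJ)/def2-SVP in the gas phase. As to the height of this saddle point, the blind forecast of 29.0 kcal/mol for the barrier in electronic energy above the separated molecules at ωB97M-V/def2-TZVP//B3LYP-D3(BJ)/def2-SVP in the gas phase was 7.0 kcal/mol too high.

What happens once the bare electronic energy gives way to other kinds? The vibrational correction comes in with a barrier that comes to 24.1 kcal/mol above the separated molecules, in electronic energy with zero-point energy at ωB97M-V/def2-TZVP//B3LYP-D3(BJ)/def2-SVP in the gas phase.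

The enthalpy of activation is the difference in enthalpy between the saddle point and the starting state, that is, electronic energy with zero-point energy, thermal energy and the pressure-volume term added. The saddle point then has a barrier that comes to 23.3 kcal/mol above the separated molecules, in enthalpy at ωB97M-V/def2-TZVP//B3LYP-D3(BJ)/def2-SVP in the gas phase.

And free energy? Here the step has a barrier that comes to 38.4 kcal/mol above the separated molecules, in free energy (harmonic, 1 atm) at ωB97M-V/def2-TZVP//B3LYP-D3(BJ)/def2-SVP in the gas phase. The treatment of the low modes comes next, with a barrier that comes to 38.7 kcal/mol above the separated molecules, in free energy (low modes after Grimme, 1 atm) at ωB97M-V/def2-TZVP//B3LYP-D3(BJ)/def2-SVP in the gas phase. Changing the standard state leads to a barrier that comes to 36.5 kcal/mol above the separated molecules, in free energy (harmonic, 1 M) at ωB97M-V/def2-TZVP//B3LYP-D3(BJ)/def2-SVP in the gas phase. Beside it stands a barrier that comes to 36.8 kcal/mol above the separated molecules, in free energy (low modes after Grimme, 1 M) at ωB97M-V/def2-TZVP//B3LYP-D3(BJ)/def2-SVP in the gas phase.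

From where else can the count start? The two partners also form a complex at the reactant end of the path. From that minimum the calculation places a barrier that comes to 26.8 kcal/mol above the complex of the two partners, in electronic energy at ωB97M-V/def2-TZVP//B3LYP-D3(BJ)/def2-SVP in the gas phase. The same zero gives a barrier that comes to 30.3 kcal/mol above the complex of the two partners, in free energy (low modes after Grimme, 1 atm) at ωB97M-V/def2-TZVP//B3LYP-D3(BJ)/def2-SVP in the gas phase.

Where does the step lead? The two sides show a -29.9 kcal/mol reaction energy between the separate, relaxed molecules of the two sides, in electronic energy at ωB97M-V/def2-TZVP//B3LYP-D3(BJ)/def2-SVP in the gas phase. The blind forecast of -17.0 kcal/mol for the reaction energy in electronic energy between the separate, relaxed molecules of the two sides at ωB97M-V/def2-TZVP//B3LYP-D3(BJ)/def2-SVP in the gas phase was 12.9 kcal/mol too high. The path has a -21.4 kcal/mol reaction energy between the minima at the two ends of the path, in electronic energy at ωB97M-V/def2-TZVP//B3LYP-D3(BJ)/def2-SVP in the gas phase. Its minima also show a -20.3 kcal/mol reaction energy between the minima at the two ends of the path, in electronic energy at B3LYP-D3(BJ)/def2-SVP in the gas phase.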